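`CC[C:4](C)=[N+:1]=[N-:9].C[CH:2]=[CH2:3]`

Start with what the drawing gives: C4, the carbon end of the diazo unit, carries an ethyl group and a methyl group, C2 of the alkene carries a methyl group and one hydrogen, and C3 is a plain methylene end: `CC[C:4](C)=[N+:1]=[N-:9].C[CH:2]=[CH2:3]>>CC[C@:4]1(C)[N:1]=[N:9][C@H:2](C)[CH2:3]1`. The step drawn here, read from left to right, is a 1,3-dipolar cycloaddition of a diazo compound to an alkene.

The diazo compound, `CC[C:4](C)=[N+:1]=[N-:9]`, offers a chain of three reacting atoms, C4, N1 and N9, with a double bond from C4 to N1 and another from N1 to N9. The formal charges stand on the two nitrogens: plus on N1, minus on the terminal N9. C4 has no hydrogen; its two remaining bonds go to the ethyl and methyl groups. The alkene, `C[CH:2]=[CH2:3]`, is propene, with its double bond between C2 and C3.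

Now the bonds. C4-C3 forms, joining the carbon end of the diazo unit to the methylene end of the alkene. N9-C2 forms, joining the terminal nitrogen to the alkene carbon that bears the methyl group. Two bonds form and none breaks. C4-N1 drops to a single bond, and C3-C2 drops to a single bond. N1-N9 is drawn as a double bond on both sides of the arrow.

The product, `CC[C@:4]1(C)[N:1]=[N:9][C@H:2](C)[CH2:3]1`, has a new five-membered ring made of C4, N1, N9, C2 and C3, and neither nitrogen carries a formal charge any more. C4 now bears its ethyl and methyl groups plus two ring bonds, C2 its methyl group, one hydrogen and two ring bonds, and each of these two carbons is drawn as a stereocentre with a defined configuration.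

The geometries come from B3LYP-D3(BJ)/def2-SVP; the barriers, electronic energies in the gas phase, count from the separated molecules. +2.4 kcal/mol: by so much this step's barrier moves from B3LYP-D3(BJ)/def2-SVP, 9.4 kcal/mol, to B3LYP-D3(BJ)/def2-TZVP, 11.8 kcal/mol. The 633 steps of its class computed alike show +2.9 kcal/mol in the median for that change, eight of ten between +2.1 kcal/mol and +4.3 kcal/mol: this step lies inside that span. In eight of ten or more of these steps the class's median, added to the barrier at B3LYP-D3(BJ)/def2-SVP, gave the barrier at B3LYP-D3(BJ)/def2-TZVP to within 1.4 kcal/mol: on a next step of the class computed alike allow for that much. On this step itself 9.4 kcal/mol with the median added gives 12.3 kcal/mol, 0.5 kcal/mol from the 11.8 kcal/mol at B3LYP-D3(BJ)/def2-TZVP: within that allowance.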